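The forecaster thought at once of the four-membered ring in the structures. They are drawn as `CO[C@H:4]1[C:9](=O)[CH:3]=[C:8]1c1cccc(F)c1>>CO/[CH:4]=[C:8](\c1cccc(F)c1)[CH:3]=[C:9]=O`. As drawn, from left to right, this step is an electrocyclic ring opening of a cyclobutenone to a vinylketene. The ring runs through C4, C9, C3 and C8. C9 carries the carbonyl oxygen, C4 carries the methoxy group and a hydrogen, and C8 carries the fluorophenyl ring, whose fluorine stands meta to the ring bond. From left to right, C9-C4 breaks, C8-C4 rises to a double bond, C3-C8 drops to a single bond and C9-C3 rises to a double bond. C9 ends up as the central carbon of the ketene, bonded to C3 and to the oxygen.

The forecaster reasoned that the loss of the ring would carry the reaction forward. It pictured C4 rotating as its bond to C9 stretched. The forecaster argued that the methoxy group would act as a strong pi donor on the carbon losing that bond. From the drawn product the forecaster inferred that the methoxy group would rotate outward. Outward rotation of a donor was thought to be the favourable sense, and its lone pair should feed into the developing vinyl pi system. That rotation should lower the barrier relative to an unsubstituted ring of the same kind. The forecaster expected the fluorophenyl group to conjugate with the developing system and to help the transition state a little, but it judged the meta fluorine too remote to matter. It concluded that the outward-turning donor would bring the barrier down further. It expected the transition state to come when C9-C4 was stretched well beyond a normal single bond and was still far from severed. C4 should still be partly pyramidalized there. The forecaster judged the transition state to be central, between the reactant-like and product-like extremes.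

For the energies that come next, the level is ωB97M-V/def2-TZVP//B3LYP-D3(BJ)/def2-SVP in the gas phase and the energies are given in electronic energy, unless something else is named; a barrier is counted from the minimum at the reactant end of the path. The calculation locates a saddle point with a single imaginary frequency of 570i cm-1. The path runs in one stage. The height of that saddle point is the first question to settle. With the saddle point and the minima on both sides kept as optimised at B3LYP-D3(BJ)/def2-SVP, the barrier in electronic energy above the minimum at the reactant end of the path in the gas phase comes to 21.8 kcal/mol at B3LYP-D3(BJ)/def2-SVP, 24.6 kcal/mol at M06-2X/def2-TZVP, 26.0 kcal/mol at ωB97X-D/6-311+G(d,p), 26.8 kcal/mol at ωB97X-D/def2-SVP and 25.5 kcal/mol at ωB97M-V/def2-TZVP. On the height of the climb, the blind forecast of 24.0 kcal/mol for the barrier in electronic energy above the minimum at the reactant end of the path at ωB97M-V/def2-TZVP//B3LYP-D3(BJ)/def2-SVP in the gas phase was 1.5 kcal/mol too low, which counts as a hit. For the overall change, the computed result is a reaction energy in electronic energy between the minima at the two ends of the path at ωB97M-V/def2-TZVP//B3LYP-D3(BJ)/def2-SVP in the gas phase that comes to 1.1 kcal/mol.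

The geometry of the breaking bond comes next. The optimised reactant has a C9-C4 distance of 1.57 Å at the reactant end of the path, and the saddle point has a C9-C4 distance of 2.09 Å at the transition state. The forecast of 2.12 Å for C9-C4 was 0.03 Å too long, which counts as a hit.

The electronic picture needs its own convention: the bond orders are of Wiberg's kind, in the IAO basis and the charges are IAO charges, at B3LYP-D3(BJ)/def2-SVP. Among the charges, the calculation sets C9 with a charge of 0.35 e at the reactant end of the path beside C9 with a charge of 0.36 e at the transition state. For the other end of the breaking bond, the pair is C4 with a charge of 0.04 e at the reactant end of the path and C4 with a charge of -0.02 e at the transition state. The top of the path has C9-C4 with a bond order of 0.41, and C9-C4 has made 57% of its change in bond order. Beside it stand C9-C3 with a bond order of 1.36, C8-C4 with a bond order of 1.26 and C3-C8 with a bond order of 1.34. As to the look of the transition state, the blind forecast that the transition state would be central holds: the saddle point is central.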